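In `C[C:1]1([CH:9]=[C:5]=[NH:7])C[NH:2]1>>[H]/[N:7]=[C:5]1/[CH:9]=[C:1](C)C[NH:2]1` the bond to be made is N2-C5 and the bond to be broken is N2-C1. By its class are meant the steps of two public data sets, computed anew, that share its pattern of bonds formed, broken and changed in order between the same elements.

What is the reactant? It is an aziridine, a three-membered ring of C1, N2 and an unlabelled methylene carbon. N2 carries one hydrogen and stands in the ring between C1 and that methylene carbon. C1 is a quaternary ring carbon: it bears a methyl group and, outside the ring, a ketenimine chain of C9, C5 and N7. In that chain C9 carries one hydrogen and is double-bonded to C5, and C5 is double-bonded to N7, which also carries one hydrogen.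

Which atoms does the new bond join? N2 is the ring nitrogen, and C5 is the middle atom of the ketenimine chain, a carbon with no hydrogen on it. In the reactant these two atoms are linked through C1 and C9.

What becomes of the other bonds? As N2-C1 breaks, the three-membered ring opens. C5-C9 drops to a single bond, and C1-C9 rises to a double bond. The link between C5 and N7 is drawn as a double bond on both sides of the arrow.

Does any hydrogen change its place? None does: N2, N7 and C9 each keep their one hydrogen, and the methylene carbon keeps its two.

What is new in the product? It has a five-membered ring of N2, C5, C9, C1 and the methylene carbon. C5 now bears N7 outside the ring as an imine nitrogen, and C1 is now an alkene carbon that keeps its methyl group.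

Geometries from B3LYP-D3(BJ)/def2-SVP; on them electronic energies in the gas phase, barriers from the minimum at the reactant end of the path. At B3LYP/def2-SVP this step's barrier is 40.6 kcal/mol, at B3LYP-D3(BJ)/def2-SVP 39.7 kcal/mol: a move by -0.9 kcal/mol. Over 181 steps of the class, computed alike, that change has a median of -0.4 kcal/mol; its middle eight tenths run from -1.1 kcal/mol to +0.1 kcal/mol: this step lies inside that span. A small median move, -0.4 kcal/mol: what counts on a next step of this class computed alike is the allowance, 0.7 kcal/mol around the barrier at B3LYP/def2-SVP with the median added: it held in eight of ten or more of these steps. For this step the sum is 40.2 kcal/mol and the barrier at B3LYP-D3(BJ)/def2-SVP 39.7 kcal/mol: 0.5 kcal/mol apart, within the allowance; with nothing added the two barriers lie 0.9 kcal/mol apart; this step is one of the 181 steps counted.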